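`C[O:9][C@@H:3](C)[CH2:1]CO`

C3-C1 breaks, C3-H3 breaks, and C1-H3 forms: these are the changes that turn `C[O:9][C@@H:3](C)[CH2:1]CO` into `C[O+:9]=[C-:3]C` and `OC[CH3:1]`.

What do these changes amount to in the drawn molecule? C3 carries a methyl group, the methoxy oxygen O9, the hydrogen H3 and the methylene carbon C1, which continues through one further methylene group to the hydroxyl group. H3 passes from C3 to its neighbour C1 while the link between these two carbons is cut. C1 leaves with its chain as ethanol. C3 keeps its methyl group and O9 and is drawn with a negative formal charge, next to a positive one on O9. O9-C3 rises to a double bond in the drawn product.

Which atoms make up the ring at the saddle point? C1, C3 and H3 form a ring of three reacting atoms there, and O9 stands outside it, so the O9-C3 bond is the changing bond that lies outside the ring.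

Where do the structures come from? The saddle point and the minima on both sides of it were optimised at B3LYP-D3(BJ)/def2-SVP in the gas phase, and every other level enters as an energy evaluation on those structures.

How high is the barrier of this step, and how far does the number differ from level to level? One convention comes before any energy: unless something else is named, an energy here is an electronic energy at B3LYP-D3(BJ)/def2-SVP in the gas phase, and a barrier is counted from the minimum at the reactant end of the path.

For the geometry's own level the result is a barrier of 83.4 kcal/mol in electronic energy above the minimum at the reactant end of the path at B3LYP-D3(BJ)/def2-SVP in the gas phase.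

What remains once the dispersion term is left out? This evaluation yields a barrier of 82.9 kcal/mol in electronic energy above the minimum at the reactant end of the path at B3LYP/def2-SVP//B3LYP-D3(BJ)/def2-SVP in the gas phase.

What do the two levels with the other basis set say? One of them returns a barrier of 89.9 kcal/mol in electronic energy above the minimum at the reactant end of the path at M06-2X/def2-TZVP//B3LYP-D3(BJ)/def2-SVP in the gas phase. From the other comes a barrier of 89.2 kcal/mol in electronic energy above the minimum at the reactant end of the path at ωB97M-V/def2-TZVP//B3LYP-D3(BJ)/def2-SVP in the gas phase.

What separates the minima at the two ends of the path? The geometry's own level has a reaction energy of 60.9 kcal/mol in electronic energy between the minima at the two ends of the path at B3LYP-D3(BJ)/def2-SVP in the gas phase. The same quantity is a reaction energy of 58.6 kcal/mol in electronic energy between the minima at the two ends of the path at B3LYP/def2-SVP//B3LYP-D3(BJ)/def2-SVP in the gas phase. Next stands a reaction energy of 61.1 kcal/mol in electronic energy between the minima at the two ends of the path at M06-2X/def2-TZVP//B3LYP-D3(BJ)/def2-SVP in the gas phase. The remaining evaluation shows a reaction energy of 59.1 kcal/mol in electronic energy between the minima at the two ends of the path at ωB97M-V/def2-TZVP//B3LYP-D3(BJ)/def2-SVP in the gas phase.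

How do the barriers stand against that of the geometry's own level? As for dispersion, at B3LYP-D3(BJ)/def2-SVP, in electronic energy, the D3(BJ) dispersion term moves the barrier, counted from the minimum at the reactant end of the path, by 0.5 kcal/mol, which counts as about the same. In electronic energy in the gas phase, the change from B3LYP-D3(BJ)/def2-SVP to M06-2X/def2-TZVP//B3LYP-D3(BJ)/def2-SVP raises the barrier, counted from the minimum at the reactant end of the path, by 6.5 kcal/mol. In electronic energy in the gas phase, the change from B3LYP-D3(BJ)/def2-SVP to ωB97M-V/def2-TZVP//B3LYP-D3(BJ)/def2-SVP raises the barrier, counted from the minimum at the reactant end of the path, by 5.9 kcal/mol.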